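A double hydrogen transfer: the forecaster thought of that at once on seeing the two molecules side by side. I retrace the thought myself, starting from the drawing.

The whole step is `C=[CH:2][CH3:8].C#C[C:9](C)=[CH2:6]>>C=[C:2]=[CH2:8].C#C[CH:9](C)[CH3:6]`. I name the players. Partner A is `C=[CH:2][CH3:8]`, which bears H8, C2, H2 and C8, and partner B is `C#C[C:9](=[CH2:6])C`, which bears C6 and C9. I read the changes off the drawing. C8-H8 breaks. C2-H2 breaks. H8-C6 forms. C9-H2 forms. The reacting atoms close a ring of six atoms at the saddle point. What leaves is `C=C=C` on one side and `C#CC(C)C` on the other.

Now the reasoning from the structures alone. The forecaster reasoned that taking two hydrogens from the three-carbon molecule would cost a great deal, since one of them would come off a vinylic carbon, where the bond to hydrogen should be strong. It reasoned that the product with two cumulated double bonds should be poor in energy terms. The forecaster argued that the saturation of the other double bond would pay back only part of this, since its conjugation with the triple bond would be lost. With no polar help in the ring, the forecaster expected the barrier to stand on top of an unfavourable reaction energy. For such a transfer the forecaster expected a late transition state. For the hydrogen H2 the forecaster pictured a spot almost midway between its two carbons, and it thought that the hydrogen would stay somewhat closer to the carbon it starts from.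

That is the forecast. I go on to the calculation, and I begin with geometry.

I take H2 as my starting point. At the start the optimised structure has C2-H2 at 1.10 Å at the reactant end of the path. At the saddle point I find C2-H2 at 1.27 Å at the transition state. On this length, the forecast of 1.38 Å for C2-H2 came out 0.11 Å too long, which counts as a hit.

Then the other side of the same hydrogen. The saddle point shows C9-H2 at 1.47 Å. The forecast of 1.42 Å for C9-H2 came out 0.05 Å too short, which counts as a hit.

The other hydrogen is H8. Its two contacts are C8-H8 at 1.61 Å and H8-C6 at 1.23 Å. I set the two breaking bonds side by side: C8-H8 at the transition state, 1.61 Å, is longer than C2-H2, 1.27 Å.

What moves at the saddle point? The structure has a single imaginary frequency of 998i cm-1. Within that mode, C9-H2 makes up 30% of the stretching of the four forming and breaking bonds in the imaginary mode, and C8-H8 makes up 28% of the stretching of the four forming and breaking bonds in the imaginary mode.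

How far have the bonds come? I need a measure for that. Here the charges are IAO charges and the bond orders are of Wiberg's kind, in the IAO basis, at B3LYP-D3(BJ)/def2-SVP. For H8, C8-H8 has made 70% of its change in bond order at the transition state, and H8-C6 has made 69% of its change in bond order. For H2, C2-H2 has made 41% of its change in bond order, and C9-H2 has made 39% of its change in bond order. Across the two hydrogens, C8-H8 is further along than C2-H2 at the transition state. On the forming side, at the transition state, C9-H2 is less advanced than H8-C6. The calculation assigns a synchronicity of 0.82 at the transition state. As for the course of the path, the path runs in one stage. Over all four, the four forming and breaking bonds have made 55% of their change in bond order on average at the transition state. As to where the saddle point lies, the blind forecast that the transition state would be late does not hold: the saddle point is central.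

Does charge move between the two molecules? In the computed structure, partner A has given up 0.15 e of charge at the transition state.

Now I need energies, and I fix the convention once: unless something else is named, an energy here is an electronic energy at ωB97M-V/def2-TZVP on geometries from B3LYP-D3(BJ)/def2-SVP in the gas phase, and a barrier is counted from the separated molecules.

I start with the two sides of the reaction. The computed balance is a reaction energy in electronic energy between the separate, relaxed molecules of the two sides at ωB97M-V/def2-TZVP//B3LYP-D3(BJ)/def2-SVP in the gas phase that comes to 11.9 kcal/mol.

Next, what does it cost to shape each molecule for the saddle point? For the hydrogen-giving side the price is 71.0 kcal/mol of electronic energy to distort partner A into its transition-state shape at B3LYP-D3(BJ)/def2-SVP in the gas phase. The other side needs 20.7 kcal/mol of electronic energy to distort partner B into its transition-state shape at B3LYP-D3(BJ)/def2-SVP in the gas phase. Against these stands an electronic interaction energy of -40.1 kcal/mol between the two distorted partners at the transition state at B3LYP-D3(BJ)/def2-SVP in the gas phase.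

The climb itself remains. On the geometry's own method the result is a 51.7 kcal/mol barrier in electronic energy above the separated molecules at B3LYP-D3(BJ)/def2-SVP in the gas phase. A second functional yields a 60.7 kcal/mol barrier in electronic energy above the separated molecules at M06-2X/def2-TZVP//B3LYP-D3(BJ)/def2-SVP in the gas phase. The reference value is a 61.6 kcal/mol barrier in electronic energy above the separated molecules at ωB97M-V/def2-TZVP//B3LYP-D3(BJ)/def2-SVP in the gas phase. For the height of the climb, the blind forecast of 55.0 kcal/mol for the barrier in electronic energy above the separated molecules at ωB97M-V/def2-TZVP//B3LYP-D3(BJ)/def2-SVP in the gas phase came out 6.6 kcal/mol too low.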